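`C=C[C:8]#[N+:7][O-:6].CO[C:9]#[CH:1]>>C=C[c:8]1[n:7][o:6][cH:1][c:9]1OC`

`CC(C)[C:8]#[N+:7][O-:6].CO[C:9]#[CH:1]>>CO[c:9]1[c:8](C(C)C)[n:7][o:6][cH:1]1`

Read from left to right, both reactions drawn here are of one class: each is a 1,3-dipolar cycloaddition of a nitrile oxide to an alkyne.

In the vinyl member and the isopropyl member alike, the alkyne is methoxyacetylene: C9 carries the methoxy group, C1 carries a hydrogen, and a triple bond joins the two. The nitrile oxide brings the chain C8, N7, O6, with a triple bond C8-N7, a formal positive charge on N7 and a formal negative charge on O6. The same two bonds form in both reactions: C8-C9 and O6-C1. The drawing marks no bond as broken; C8-N7 and C9-C1, triple bonds in the reactants, are ring bonds in the products. The one group that is changed stands on C8, an atom that takes on a new bond. In the vinyl member it is a vinyl group, a two-carbon unit with its own carbon-carbon double bond, attached to C8 through its inner carbon. In the isopropyl member it is an isopropyl group, attached through the central carbon that bears two methyl groups. Each product has a ring of five atoms, C8, N7, O6, C1 and C9, with the methoxy group on C9 and the vinyl or isopropyl group on C8.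

Either member's barrier starts from the separated molecules; at 1.0 kcal/mol or less a gap counts as too close to call; the barriers are given in electronic energy, all of them at B3LYP-D3(BJ)/def2-SVP; no structure is optimised anew in the solvent model: the geometries are the gas-phase ones.

For the vinyl member the barrier in the gas phase is 11.3 kcal/mol, for the isopropyl member it is 9.8 kcal/mol; between the two lies a gap of 1.5 kcal/mol, the isopropyl member being the lower.

The vinyl member's barrier stands at 12.8 kcal/mol and the isopropyl member's at 11.5 kcal/mol in a conductor-like polarizable continuum model of toluene; the gap is 1.3 kcal/mol, and the lower barrier is the isopropyl member's.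

The change from the gas phase to the conductor-like model of toluene moves the vinyl member's barrier by +1.5 kcal/mol and the isopropyl member's by +1.7 kcal/mol; the gap between the two, counted as the isopropyl member's barrier less the vinyl member's, changes from -1.5 kcal/mol to -1.3 kcal/mol, by 0.2 kcal/mol.

With 182 pairs of 139 reactions of this class counted, a single barrier moves by a median of 1.1 kcal/mol, the gap of a pair by a median of 0.2 kcal/mol, signs left aside; eight of ten gaps stay within 0.5 kcal/mol; of the 99 pairs whose gap is called in the gas phase, the order in the conductor-like model of toluene is the same in 92, the reverse in none and too close to call in 7; the count takes in this pair too.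

Where a further pair of the class comes in, the estimate of the gap in the conductor-like model of toluene is the gap in the gas phase, to within 0.5 kcal/mol in eight cases of ten; against a gap's 0.2 kcal/mol, a barrier's own median move is 1.1 kcal/mol: twice as much or more; none of these numbers says how accurate the continuum model is.

Worked on this pair: a move of 0.2 kcal/mol, within the allowance of 0.5 kcal/mol; the order of the two holds, with the isopropyl member the lower in the gas phase as in the conductor-like model of toluene.

How often such an estimate holds was counted on some computed cases of the class; for further cases it may hold less often.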